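Before any number is asked for, what do the drawings alone show? The hydrogen member is `O=C1C[CH:4]=[CH:3][NH:6]1`, a five-membered ring that holds a carbonyl group, a ring nitrogen N6 and a double bond between C4 and C3. C3 is bonded to N6 and carries H3. C4 is bonded to the ring methylene group on its other side. In the step `O=C1C[CH:4]=[CH:3][NH:6]1>>O=C1C[CH2:4][C-:3]=[NH+:6]1` the bond C3-H3 breaks and the bond C4-H3 forms. The hydrogen moves from one carbon to its neighbour, and the three reacting atoms make a ring of three at the transition state. The product is drawn with a negative formal charge on C3 and a positive one on N6.

The methyl member, `C[C:4]1=[CH:3][NH:6]C(=O)C1`, differs in one place. C4 carries a methyl group where the other ring carries a hydrogen. The changed group stands on the very atom that receives H3.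

What has to be known, then? How high is each barrier? Does the new bond to C4 have another length at the transition state? Does the charge on C4 differ? Where does each step end?

An energy needs its convention beforehand: energies are given in electronic energy at ωB97M-V/def2-TZVP//B3LYP-D3(BJ)/def2-SVP in the gas phase, unless something else is named, and a barrier is counted from the minimum at the reactant end of the path. On that footing the calculation gives the effect of the exchange: from the hydrogen member to the methyl member the barrier in electronic energy above the minimum at the reactant end of the path at ωB97M-V/def2-TZVP//B3LYP-D3(BJ)/def2-SVP in the gas phase goes down by 1.2 kcal/mol, from 59.6 kcal/mol to 58.4 kcal/mol.

Now the two transition states. The methyl group stands on C4. C4-H3 is the bond to ask about, next to its partner C3-H3. For the parent ring the calculation finds that C3-H3 at the transition state of the hydrogen member, 1.30 Å, is shorter than C4-H3, 1.36 Å. For the substituted ring it finds that C4-H3 at the transition state of the methyl member, 1.35 Å, is longer than C3-H3, 1.30 Å. Set side by side, the two members are about the same in the C4-H3 distance, the C3-H3 distance, the charge on C3 and the charge on H3, all at the transition state. As for the place on the path, the transition state is central in both members.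

What of the charge on the substituted carbon itself? A word on definitions is due: charges are IAO charges and bond orders are Wiberg bond orders in the IAO basis, at B3LYP-D3(BJ)/def2-SVP. By this measure the calculation finds that the charge on C4 at the transition state of the hydrogen member, -0.15 e, is more negative than that at the transition state of the methyl member, 0.02 e.

Where do the two steps end? According to the calculation, the reaction energy in electronic energy between the minima at the two ends of the path at ωB97M-V/def2-TZVP//B3LYP-D3(BJ)/def2-SVP in the gas phase for the hydrogen member, 33.3 kcal/mol, is lower than that for the methyl member, 35.4 kcal/mol.

One check remains for a sceptic: what do the barriers look like at the level of the geometries themselves? There the calculation gives a barrier for the hydrogen member of 62.2 kcal/mol in electronic energy above the minimum at the reactant end of the path at B3LYP-D3(BJ)/def2-SVP in the gas phase. Beside it stands a barrier for the methyl member of 61.7 kcal/mol in electronic energy above the minimum at the reactant end of the path at B3LYP-D3(BJ)/def2-SVP in the gas phase.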